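The forecaster saw the two structures, the bonds that change, the level, the medium and the question asked, and none of the numbers of the calculation. The reaction as drawn is `N#C[C:9]1=[CH:2]CC[CH:8]=[CH:6]1.O=[N+]([O-])[C:1]#[C:7]C(F)(F)F>>N#C[C:9]1=[CH:6][C@H:8]2CC[C@@H:2]1[C:1]([N+](=O)[O-])=[C:7]2C(F)(F)F`. The step drawn here, read from left to right, is a Diels-Alder reaction with an alkyne as the dienophile. Partner A is `N#C[C:9]1=[CH:2]CC[CH:8]=[CH:6]1`, which bears C2, C6, C8 and C9, and partner B is `O=[N+]([O-])[C:1]#[C:7]C(F)(F)F`, which bears C1 and C7.

In partner A the six-membered ring holds two drawn double bonds, C2-C9 and C6-C8, and C9 carries the cyano group. Two methylene groups link C2 and C8 through the remaining part of the ring, so C2 and C8 are the ends of the diene, and C9 and C6 are its inner carbons. In partner B a triple bond joins C1, which bears the nitro group, to C7, which bears the trifluoromethyl group. Two bonds form, C2-C1 and C8-C7, and they close a new six-membered ring in the drawn product. C9-C6 rises to a double bond, C2-C9 and C6-C8 drop to single bonds, and the triple bond C1-C7 ends as a double bond.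

The forecaster reasoned that the nitro and trifluoromethyl groups would make the alkyne strongly electron-poor. It reasoned that the nitro group would pull density hardest from the carbon one removed from it, so that C7 should be the most electrophilic site. The forecaster judged that the cyano group would leave the remote terminus C8 the more nucleophilic end of the diene. The pairing of C7 with C8 should then give the dominant interaction. The forecaster expected C8-C7 to be clearly shorter at the saddle point, and it expected C2-C1 to lag noticeably behind.

The forecaster argued that the cyano group would deactivate the diene. It thought the electronic match with the nitroalkyne would be weaker than for an electron-rich diene, and it thought the locked ring would not compensate for this. The barrier was expected to reflect that weaker match. The forecaster reasoned that the strongly exothermic change would push the saddle point toward the reactant side. It argued that the shorter, partly formed bond would keep the saddle point from being truly early, and it concluded that the transition state would be central.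

The calculation starts from the energy of the whole step. For the energies, unless the sentence names something else, read every energy as enthalpy at ωB97M-V/def2-TZVP on geometries from B3LYP-D3(BJ)/def2-SVP in the gas phase and every barrier as measured from the separated molecules. From the two molecules to the bridged product, the calculation arrives at a -70.0 kcal/mol reaction energy at ωB97M-V/def2-TZVP//B3LYP-D3(BJ)/def2-SVP in the gas phase, in enthalpy, between the separate, relaxed molecules of the two sides.

How high is the climb to the saddle point? Level after level on the same structures (the saddle point and the minima on both sides, from B3LYP-D3(BJ)/def2-SVP), the barrier in enthalpy above the separated molecules in the gas phase reads 3.5 kcal/mol at B3LYP-D3(BJ)/def2-SVP, 2.9 kcal/mol at B3LYP-D3(BJ)/6-31G(d), 10.3 kcal/mol at M06-2X/def2-TZVP, 3.1 kcal/mol at PBE0-D3(BJ)/def2-SVP and 10.2 kcal/mol at ωB97M-V/def2-TZVP. The blind forecast of 21.0 kcal/mol for the barrier in enthalpy above the separated molecules at ωB97M-V/def2-TZVP//B3LYP-D3(BJ)/def2-SVP in the gas phase turned out 10.8 kcal/mol too high.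

The next question concerns the geometry of the saddle point. The optimised structure has C2-C1 at 2.39 Å at the transition state; the forecast of 2.48 Å for C2-C1 turned out 0.09 Å too long, which counts as a hit. The other new bond stands at C8-C7 at 2.37 Å. The forecast of 2.14 Å for C8-C7 turned out 0.23 Å too short. In the finished molecule the two bonds come to C2-C1 at 1.51 Å at the product end of the path and C8-C7 at 1.52 Å.

Electron density and bonding at the saddle point remain. Here the charges are IAO charges and the bond orders are of Wiberg's kind, in the IAO basis, at B3LYP-D3(BJ)/def2-SVP. Between the two molecules, partner A has given up 0.22 e of charge at the transition state, and partner B has taken up 0.22 e of charge at the transition state. On the orbital side, the gap from the HOMO of partner B to the LUMO of partner A at B3LYP-D3(BJ)/def2-SVP, 7.1 eV, is larger than the gap from the HOMO of partner A to the LUMO of partner B at B3LYP-D3(BJ)/def2-SVP, 2.9 eV. The ring of partner A has C9-C6 with a bond order of 1.22 at the transition state, C2-C9 with a bond order of 1.51 and C6-C8 with a bond order of 1.58. The alkyne unit has C1-C7 with a bond order of 2.43. The new bonds appear with C2-C1 with a bond order of 0.20 and C8-C7 with a bond order of 0.22. The path has a single stage, and along the path C8-C7 and C2-C1 change together. In terms of progress, C2-C1 has covered 20% of the way to its product bond order at the transition state, and C8-C7 has covered 22% of the way to its product bond order. On average the two forming bonds stand at 21% of their change in bond order. The blind forecast that the transition state would be central does not hold: this is an early transition state.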